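The reactant side holds one molecule, a five-membered lactam ring that carries a ketone carbonyl, a geminal pair of methyl groups beside the nitrogen and, between the two carbonyl carbons, a carbon bearing one hydrogen and one methyl group. The whole change as drawn is `C[C:6]1(C)NC(=O)[CH:9]([CH3:1])[C:7]1=O>>C[C:6]1(C)NC(=O)[C:9]1=[C:7]=O.[CH4:1]`. The bonds C1-H9 and C6-C9 form, while C9-H9, C6-C7 and C9-C1 break, which leaves a four-membered lactam with a ketene group on the ring, and methane. For the ketene-bearing lactam and methane, where the path ends, the product molecules lie side by side in one complex.

Atom by atom, the IAO charge, at B3LYP-D3(BJ)/def2-SVP, in e at the reactant end of the path, then at the transition state, then at the product end: H9 0.17, 0.14, 0.13; C9 -0.20, -0.17, -0.29; C6 0.10, 0.19, 0.19; C7 0.38, 0.33, 0.44; C1 -0.38, -0.48, -0.55.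

C1 is the carbon of the methyl group that sits on the ring carbon between the two carbonyl groups and that departs as methane; on the way to the transition state C1 has become more negative by 0.10 e: the largest such shift among the named atoms. Of the whole shift in charge on the named atoms about half lies before the transition state.

Again reactant end, transition state, product end of the path: the Wiberg orders (IAO basis, at B3LYP-D3(BJ)/def2-SVP) of the bonds that change: C1-H9 0.00, 0.79, 0.98; C6-C9 0.01, 0.26, 0.92; C9-H9 0.90, 0.17, 0.00; C6-C7 0.91, 0.53, 0.02; C9-C1 1.00, 0.11, 0.00; C9-C7 0.96, 1.53, 1.66.

C9-C1 ties that methyl group to the ring, and C6-C9 is the new ring bond between the carbon that bears the geminal methyl groups and the carbon that held the methyl group; at the transition state C9-C1, which breaks, has gone through 89% of its change in bond order, the most among the bonds that form or break, and C6-C9, which forms, through 28%, the least. The Wiberg orders of an atom's own changing bonds, summed at the reactant end of the path, then at the transition state, then at the product end: C1 (C1-H9 and C9-C1): 1.00, 0.90, 0.98, with a value at the transition state that is neither its lowest nor its highest by as much as 0.10.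

For the expulsion of methane from the lactam ring the calculation gives a barrier in electronic energy above the minimum at the reactant end of the path at ωB97M-V/def2-TZVP//B3LYP-D3(BJ)/def2-SVP in the gas phase that comes to 99.1 kcal/mol.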